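The step to be discussed is `C[c:10]1[n:4][cH:11][cH:5][n:1][n:8]1.CC(C)C[CH:3]=[CH2:2]>>CC(C)C[C@@H:3]1[C@:10]2(C)[N:4]=[CH:11][C@@H:5]([N:1]=[N:8]2)[CH2:2]1`. In the ring, C10 carries a methyl group and stands next to the nitrogens N4 and N8, whereas C5 carries a hydrogen and stands next to N1 and C11. On the alkene, C3 bears the isobutyl group and C2 is the methylene end. The step drawn here, read from left to right, is a Diels-Alder reaction of an azine with an alkene. Two bonds form, C10-C3 and C5-C2. C3-C2 drops to a single bond, N8-N1 rises to a double bond and N4-C11 rises to a double bond.

From these structures, the forecaster reasoned that three ring nitrogens should make the ring a reasonably good acceptor. It reasoned that an alkene with only an alkyl group should be electronically unactivated. The forecaster expected the methyl group on C10 and the isobutyl group on C3 to push the barrier up. For the overall energy, the forecaster reasoned that two new single bonds in place of two double bonds should release energy, while the lost ring stabilisation, the bicyclic frame and the weak azo bridge should give some of it back. It expected a reaction that runs downhill.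

A quoted barrier needs a convention, and here barriers are counted from the separated molecules; unless something else is named they are given in electronic energy, in the gas phase, at ωB97M-V/def2-TZVP//B3LYP-D3(BJ)/def2-SVP. The calculation places the saddle point at a barrier of 20.3 kcal/mol in electronic energy above the separated molecules at ωB97M-V/def2-TZVP//B3LYP-D3(BJ)/def2-SVP in the gas phase. On the height of this saddle point, the blind forecast of 27.0 kcal/mol for the barrier in electronic energy above the separated molecules at ωB97M-V/def2-TZVP//B3LYP-D3(BJ)/def2-SVP in the gas phase lies 6.7 kcal/mol over the calculated value.

The same saddle point can be quoted in other kinds of energy. Vibrational zero-point motion comes next, with a barrier of 22.2 kcal/mol in electronic energy with zero-point energy above the separated molecules at ωB97M-V/def2-TZVP//B3LYP-D3(BJ)/def2-SVP in the gas phase. The thermal terms then yield a barrier of 21.3 kcal/mol in enthalpy above the separated molecules at ωB97M-V/def2-TZVP//B3LYP-D3(BJ)/def2-SVP in the gas phase. The free energy of activation is the difference in Gibbs free energy between the saddle point and the starting species, the quantity that enters a rate constant through transition state theory. The harmonic treatment supplies a barrier of 36.1 kcal/mol in free energy (harmonic, 1 atm) above the separated molecules at ωB97M-V/def2-TZVP//B3LYP-D3(BJ)/def2-SVP in the gas phase. Treating the low modes separately yields a barrier of 36.5 kcal/mol in free energy (low modes after Grimme, 1 atm) above the separated molecules at ωB97M-V/def2-TZVP//B3LYP-D3(BJ)/def2-SVP in the gas phase. A change of standard state leads to a barrier of 34.2 kcal/mol in free energy (harmonic, 1 M) above the separated molecules at ωB97M-V/def2-TZVP//B3LYP-D3(BJ)/def2-SVP in the gas phase. The low-mode treatment at that standard state gives a barrier of 34.6 kcal/mol in free energy (low modes after Grimme, 1 M) above the separated molecules at ωB97M-V/def2-TZVP//B3LYP-D3(BJ)/def2-SVP in the gas phase.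

All of these count from the separated molecules. The path itself starts from the complex of the two partners, and from that minimum the calculation shows a barrier of 24.4 kcal/mol in electronic energy above the complex of the two partners at ωB97M-V/def2-TZVP//B3LYP-D3(BJ)/def2-SVP in the gas phase. The same starting point carries a barrier of 29.0 kcal/mol in free energy (harmonic, 1 M) above the complex of the two partners at ωB97M-V/def2-TZVP//B3LYP-D3(BJ)/def2-SVP in the gas phase. Counted from the complex of the two partners the barrier in electronic energy at B3LYP-D3(BJ)/def2-SVP in the gas phase is 5.7 kcal/mol higher than counted from the separated molecules. Keep basis-set superposition in mind: with a double-zeta basis, partners that sit close use each other's basis functions, so the complex and the saddle point both come out a few kcal/mol too low relative to the separated molecules.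

The path ends with a -14.1 kcal/mol reaction energy in electronic energy between the minima at the two ends of the path at ωB97M-V/def2-TZVP//B3LYP-D3(BJ)/def2-SVP in the gas phase. The step shows a -18.2 kcal/mol reaction energy in electronic energy between the separate, relaxed molecules of the two sides at ωB97M-V/def2-TZVP//B3LYP-D3(BJ)/def2-SVP in the gas phase. The blind forecast of -18.0 kcal/mol for the reaction energy in electronic energy between the separate, relaxed molecules of the two sides at ωB97M-V/def2-TZVP//B3LYP-D3(BJ)/def2-SVP in the gas phase lies 0.2 kcal/mol over the calculated value and counts as a hit.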